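Groups on the reacting atoms, as drawn. In `CO[B:5](OC)[CH2:1]/[CH:7]=[CH:6]\C` B5 carries two methoxy groups and the methylene C1; C1 is joined to C7, C7 is double-bonded to C6, and C6 carries a methyl group, cis to C1 across that double bond. In `[CH2:2]=[O:8]`, formaldehyde, C2 carries two hydrogens and a double bond to O8. The product as drawn is `CO[B:5](OC)[O:8][CH2:2][C@@H:6](C)[CH:7]=[CH2:1]`. The step drawn here, read from left to right, is an allylboration of an aldehyde.

Bookkeeping for the step: two bonds form and one breaks. C6-C2 forms, attaching the methyl-bearing alkene carbon to the carbonyl carbon. B5-O8 forms, attaching the carbonyl oxygen to boron. C1-B5 breaks, taking the methylene carbon off boron. Three bonds change order in the same step: C7-C1 rises to a double bond, C6-C7 drops to a single bond, and O8-C2 drops to a single bond. Walking round the reacting atoms gives B5, C1, C7, C6, C2, O8 and back to B5; at the saddle point they form a ring of six atoms, in a chair shape. The two methoxy groups stay on B5 and the methyl group stays on C6, and neither group has a bond that changes. New in the product: C6 is now a stereocentre, bearing the methyl group, one hydrogen, C7 and C2; C7 and C1 make up a terminal vinyl group; B5 bears three oxygens, giving a borate ester.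

On geometries from B3LYP-D3(BJ)/def2-SVP throughout: electronic energies in the gas phase, with barriers from the complex of the two partners. A complex of the two molecules lies 9.0 kcal/mol below them at B3LYP-D3(BJ)/def2-SVP, and the saddle point 2.6 kcal/mol below them: counted from the separated molecules the barrier would be negative, so the barriers here count from the complex. One caution: in a basis of this size each partner borrows the other's basis functions once the two are close, which lowers the complex and the transition state by a few kcal/mol against the separated molecules (basis-set superposition). This step's barrier is 6.4 kcal/mol at B3LYP-D3(BJ)/def2-SVP and 8.8 kcal/mol at B3LYP-D3(BJ)/def2-TZVP: it moves by +2.4 kcal/mol. Of its class 112 steps are computed alike: for them that move has a median of +3.2 kcal/mol, and eight of ten lie between +2.5 kcal/mol and +3.6 kcal/mol: this step lies under the lower end of that span. In eight of ten or more of these steps the class's median, added to the barrier at B3LYP-D3(BJ)/def2-SVP, gave the barrier at B3LYP-D3(BJ)/def2-TZVP to within 0.7 kcal/mol: on a next step of the class computed alike allow for that much. This step's own sum, 9.6 kcal/mol, misses its barrier at B3LYP-D3(BJ)/def2-TZVP by 0.8 kcal/mol: more than the allowance; with nothing added the two barriers lie 2.4 kcal/mol apart; this step is itself among the 112 steps counted.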